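On seeing `C[C:7](C)=[S+:1][O-:5].N#Cc1cccc([C:3]#[CH:8])c1>>C[C:7]1(C)[S:1][O:5][C:3](c2cccc(C#N)c2)=[CH:8]1`, the forecaster thought of the chain C7, S1, O5 adding across the triple bond to close a five-membered ring. The step drawn here, read from left to right, is a 1,3-dipolar cycloaddition of a sulfine (a thiocarbonyl oxide) to an alkyne. The drawing itself settles a good deal. On the left, C7 carries two methyl groups, S1 stands between C7 and O5, S1 bears a formal positive charge and O5 a formal negative one. The alkyne ends in the terminal carbon C8, and C3 bears the aryl ring with its cyano group in the meta position. Partner A is `C[C:7](C)=[S+:1][O-:5]`, which bears S1, O5 and C7, and partner B is `[CH:8]#[C:3]c1cccc(C#N)c1`, which bears C3 and C8. On the right, the ring holds C7, S1, O5, C3 and C8, with the two methyl groups still on C7 and the aryl ring still on C3. Two new bonds close it, C7-C8 and O5-C3. C7-S1 is double on the left and drops to a single bond on the right, and C8-C3 is triple on the left and double on the right.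

The forecaster reasoned that the two methyl groups would make C7 the nucleophilic end of the dipole, but probably mistook their effect, as methyl groups tend to push π density away from the carbon that bears them. It expected O5 to pair with C3, which it mistook for the electron-poorer alkyne carbon, though the aryl ring, as an acceptor, makes C8 the electrophilic one. The forecaster judged that C8 would best receive a nucleophile, since negative character at C3 would spread into the electron-poor ring. The forecaster expected C7-C8 to be further advanced than O5-C3 at the transition state. The forecaster reasoned that the methyl groups on C7 would get in the way of the approach and keep C7-C8 from becoming very short. For the barrier, the forecaster reasoned that the alkyne carbons would have to bend from linear geometry. The forecaster assumed that the sulfine would give up its stabilizing charge separation on the way. The forecaster pictured both bonds partly formed and the alkyne partly bent at a central transition state.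

Geometry comes first. The optimised saddle point has C7-C8 measuring 2.06 Å at the transition state; the forecast of 2.20 Å for C7-C8 came out 0.14 Å too long, which counts as a hit. On the second new bond, the same structure has O5-C3 measuring 2.45 Å; the forecast of 2.32 Å for O5-C3 came out 0.13 Å too short, which counts as a hit. The closed ring then has C7-C8 measuring 1.51 Å at the product end of the path and O5-C3 measuring 1.36 Å.

Bond orders are Wiberg bond orders in the IAO basis and charges are IAO charges, at B3LYP-D3(BJ)/def2-SVP. How far have the bonds come? The saddle point has C7-C8 with a bond order of 0.42 at the transition state and O5-C3 with a bond order of 0.19. Within the old framework stand C7-S1 with a bond order of 1.23, C8-C3 with a bond order of 2.42 and S1-O5 with a bond order of 1.19. Along the path the charge runs from -0.17 e on C7 at the reactant end of the path to -0.09 e on C7 at the transition state. At the oxygen end it runs from -0.81 e on O5 at the reactant end of the path to -0.73 e on O5 at the transition state. C7-C8 has made 42% of its change in bond order, and O5-C3 has made 18% of its change in bond order. On average the two forming bonds stand at 30% of their change in bond order. The blind forecast that the transition state would be central does not hold: the saddle point is early.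

On the orbital side, the gap from the HOMO of partner A to the LUMO of partner B at B3LYP-D3(BJ)/def2-SVP, 4.5 eV, is smaller than the gap from the HOMO of partner B to the LUMO of partner A at B3LYP-D3(BJ)/def2-SVP, 5.4 eV. What does the step cost? Unless something else is named, an energy here is an electronic energy at ωB97M-V/def2-TZVP on geometries from B3LYP-D3(BJ)/def2-SVP in the gas phase, and a barrier is counted from the complex of the two partners. The saddle point carries an electronic distortion energy of partner A of 16.1 kcal/mol at B3LYP-D3(BJ)/def2-SVP in the gas phase. The other partner carries an electronic distortion energy of partner B of 8.9 kcal/mol at B3LYP-D3(BJ)/def2-SVP in the gas phase. Between the two stands an electronic interaction energy of -12.4 kcal/mol between the two distorted partners at the transition state at B3LYP-D3(BJ)/def2-SVP in the gas phase. The 16.1 kcal/mol of electronic energy to distort partner A, the 8.9 kcal/mol of electronic energy to distort partner B and the electronic interaction energy of -12.4 kcal/mol between them add up to the barrier of 12.6 kcal/mol in electronic energy above the separated molecules at B3LYP-D3(BJ)/def2-SVP in the gas phase. Across the step as a whole, the calculation has a -43.2 kcal/mol reaction energy in electronic energy between the minima at the two ends of the path at ωB97M-V/def2-TZVP//B3LYP-D3(BJ)/def2-SVP in the gas phase. The complex faces a barrier in electronic energy above the complex of the two partners at ωB97M-V/def2-TZVP//B3LYP-D3(BJ)/def2-SVP in the gas phase that comes to 29.0 kcal/mol. The blind forecast of 21.0 kcal/mol for the barrier in electronic energy above the complex of the two partners at ωB97M-V/def2-TZVP//B3LYP-D3(BJ)/def2-SVP in the gas phase came out 8.0 kcal/mol too low.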